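I start with what is drawn. The reactant is `C/C(=C\N)CC(N)C=O`, with labels `C/[C:1](C[CH:5](N)[CH:2]=O)=[CH:3]\N`. C1 carries a methyl group and a methylene group. It is doubly bonded to C3. C3 carries an amino group and one hydrogen. The methylene group links C1 to C5. C5 carries its own amino group and the formyl carbon C2.

Now the product, `C[C:1]1([CH:3](N)[CH:2]=O)C[CH:5]1N`. I see a ring of three carbons: C1, the methylene carbon and C5. The formyl group now sits on C3, next to the amino group there. I write down the changes. C5-C1 forms. C2-C3 forms. C5-C2 breaks. C1-C3 drops to a single bond. The reacting atoms C1, C3, C2 and C5 make up a ring of four atoms at the transition state. No second molecule takes part.

What would one expect from this alone? The forecaster reasoned that a formyl carbon bridging two carbons while a small ring closes is a poorly matched arrangement. It thought that the amino groups and the formyl group could not support the distorted arrangement cooperatively. A high barrier was therefore expected. The forecaster pictured the formyl carbon leaning toward C3 while its old bond to C5 was still intact. Only then should that old bond lengthen decisively, and the freed C5 should swing onto C1. The forecaster concluded that the path would run in two stages through one transition state. It reasoned that making and breaking would be balanced at the saddle, so a central transition state was expected.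

Now I walk the path. I fix my conventions before any number: the level is B3LYP-D3(BJ)/def2-SVP in the gas phase and the energies are given in electronic energy, unless something else is named; a barrier is counted from the minimum at the reactant end of the path. One more convention: by bond order is meant the Wiberg bond order in the IAO basis, by charge the IAO charge.

I stop at a point on the way up and look at where the formyl carbon stands between its two partners. In the calculation, 26% into the stretch of the path in which the bonds change, the electronic energy at B3LYP-D3(BJ)/def2-SVP in the gas phase stands at 51.4 kcal/mol above the minimum at the reactant end of the path; C5-C1 is 2.21 Å long (bond order 0.03), C2-C3 is 1.86 Å long (0.43), C5-C2 is 1.71 Å long (0.85).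

Next question: where is the top? The computed path says that the transition state lies at 45% of the stretch of the path in which the bonds change. On the position: the blind forecast that the transition state would be central holds: judged by how far the bond changes have come, the transition state is central.

How high is that top? The climb comes out as a barrier in electronic energy above the minimum at the reactant end of the path at B3LYP-D3(BJ)/def2-SVP in the gas phase that comes to 68.5 kcal/mol. A single-point check on the same geometry gives a barrier in electronic energy above the minimum at the reactant end of the path at ωB97M-V/def2-TZVP//B3LYP-D3(BJ)/def2-SVP in the gas phase that comes to 70.7 kcal/mol. As for the height, the blind forecast of 50.0 kcal/mol for the barrier in electronic energy above the minimum at the reactant end of the path at B3LYP-D3(BJ)/def2-SVP in the gas phase lies 18.5 kcal/mol under the calculated value.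

Which of the formyl carbon's two bonds moves when? I take the new bond: C2-C3 reaches half of its change at 29% of the stretch of the path in which the bonds change. I take the old bond: C5-C2 reaches half of its change at 48% of that stretch. The blind forecast that C2-C3 would change before C5-C2 along the path holds: along the path C5-C2 lags behind C2-C3.

The ring closure remains. For it, C5-C1 reaches half of its change at 59% of the stretch of the path in which the bonds change. Set against the formyl transfer, along the path C5-C1 lags behind C2-C3.

Does the path pause anywhere between these events? Regarding its shape, the blind forecast that the path would run in two stages does not hold: the path has a single stage.

I finish at the far end of the stretch and check the three-membered ring and the old formyl bond. There, 100% into the stretch of the path in which the bonds change, the electronic energy at B3LYP-D3(BJ)/def2-SVP in the gas phase stands at 29.3 kcal/mol above the minimum at the reactant end of the path; C5-C1 is 1.63 Å long (bond order 0.83), C2-C3 is 1.51 Å long (0.96), C5-C2 is 2.49 Å long (0.04).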